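`N[C:1](O)=[CH2:3].C[NH:9][CH2:8]C`

Start with what sits on the atoms. C1 carries an amino group and a hydroxyl group, and a double bond ties it to the methylene end C3. In the amine partner, N9 carries a methyl group and H9, and next to it C8 carries a methyl group and H8. The step as drawn is `N[C:1](O)=[CH2:3].C[NH:9][CH2:8]C>>C/[N:9]=[CH:8]/C.N[CH:1](O)[CH3:3]`.

Read across the arrow and each hydrogen changes owner: H9 goes from N9 to C3, and H8 goes from C8 to C1. So two bonds form, C1-H8 and C3-H9, and two break, H8-C8 and H9-N9. C1-C3 drops to a single bond and C8-N9 rises to a double bond. The amine has become an imine, and C1 now holds the amino group, the hydroxyl group, the former H8 and a methyl group built from C3.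

At the saddle point the reacting atoms form a ring of six atoms: C1, C3, H9, N9, C8 and H8. That saddle point and the minima on both sides were optimised at B3LYP-D3(BJ)/def2-SVP in the gas phase, and every other level here is a single point on those structures.

A chemist reading this result has three plain questions. How high is the barrier for this step? What is the reaction energy? And how far does each number differ from one level to another?

What follows is electronic energy at B3LYP-D3(BJ)/def2-SVP in the gas phase wherever nothing else is named, with each barrier counted from the separated molecules. On its own structures, the calculation gives this step a 38.6 kcal/mol barrier in electronic energy above the separated molecules at B3LYP-D3(BJ)/def2-SVP in the gas phase. Between the two sides it finds a reaction energy in electronic energy between the separate, relaxed molecules of the two sides at B3LYP-D3(BJ)/def2-SVP in the gas phase that comes to -3.3 kcal/mol.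

Next comes the first single point, B3LYP/def2-SVP. The step now has a 45.2 kcal/mol barrier in electronic energy above the separated molecules at B3LYP/def2-SVP//B3LYP-D3(BJ)/def2-SVP in the gas phase. For the two sides, the result is a reaction energy in electronic energy between the separate, relaxed molecules of the two sides at B3LYP/def2-SVP//B3LYP-D3(BJ)/def2-SVP in the gas phase that comes to -3.4 kcal/mol. Set against the starting numbers, going from B3LYP-D3(BJ)/def2-SVP to B3LYP/def2-SVP//B3LYP-D3(BJ)/def2-SVP, in electronic energy in the gas phase, raises the barrier, counted from the separated molecules, by 6.7 kcal/mol.

Then comes the second single point, M06-2X/def2-TZVP. Here the step has a 50.1 kcal/mol barrier in electronic energy above the separated molecules at M06-2X/def2-TZVP//B3LYP-D3(BJ)/def2-SVP in the gas phase. The two sides are separated by a reaction energy in electronic energy between the separate, relaxed molecules of the two sides at M06-2X/def2-TZVP//B3LYP-D3(BJ)/def2-SVP in the gas phase that comes to -3.6 kcal/mol. Set against the same starting numbers, going from B3LYP-D3(BJ)/def2-SVP to M06-2X/def2-TZVP//B3LYP-D3(BJ)/def2-SVP, in electronic energy in the gas phase, raises the barrier, counted from the separated molecules, by 11.5 kcal/mol.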